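Look at what is drawn: `[CH:5](=[O:1])c1c(cccc1)-c1cc2c(cc1)[nH]cc2.c1c(cccc1)N1[C:2]N2C(=N1)CCC2.CO>>c1cc(c(cc1)[C@@H:5]([c:2]1n2c(CCC2)n[n+]1-c1ccccc1)[O-:1])-c1cc2cc[nH]c2cc1.CO`. The step is an addition of an N-heterocyclic carbene to an aldehyde, with methanol beside the oxygen. On the left, C5 is the aldehyde carbon. It carries O1, a hydrogen and a benzene ring, and the neighbouring position of that ring holds a fused bicyclic group with a nitrogen that bears hydrogen. The phenyltriazolylidene is a five-membered ring fused to a second five-membered ring, with a phenyl group on one nitrogen. Its C2 sits between two nitrogens, and one of these is the nitrogen with the phenyl group.

What has to change? C5-C2 forms, and O1-C5 drops to a single bond. Does any bond break? As drawn, none does. In the product, O1 carries a negative formal charge and the nitrogen with the phenyl group a positive one.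

What does the transition state look like, then? How close are C5 and C2 there? The optimised structures have C5-C2 measuring 2.01 Å in the transition structure and C5-C2 at 1.53 Å at the product end of the path. What bond orders go with that geometry? Here, GFN2-xTB yielded the Wiberg bond orders. The saddle point carries C5-C2 with a bond order of 0.40 at the transition state and O1-C5 with a bond order of 1.54.

Now the energy: how high is the climb, and where does the step come out? The energies and coordinates were produced by a neural network potential named OrbMol v2. The potential was fitted to ωB97M-V/def2-TZVPD. A small network taught on similar steps at the potential's target DFT level corrected each electronic energy. For the energies, the zero is the starting minimum, with gas-phase free energy (Grimme's treatment of low modes, at 298 K and 1 atm); at the start of the path the molecules form one complex. This step has a 6.7 kcal/mol barrier. Its overall balance is a -6.2 kcal/mol reaction energy between the two end minima, where the products lie together as one complex. One conformer and arrangement of the partners was followed, and a lower one is not ruled out. The drawing leaves out a hydrogen bond from a hydroxyl hydrogen of the methanol to O1, present at all three points. The correction enters the electronic energy only, and the thermal terms are the potential's own.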